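What the forecaster could see: the structures, the bonds that change, the level and the medium. What it could not see: any number of the calculation. The step as drawn: `C[C:5](C)([OH:6])[CH:4](N)[CH2:8]N>>C[C:5](C)([CH2:8]N)[CH:4](N)[OH:6]`.

On the left, C5 carries two methyl groups and the hydroxyl oxygen O6, and its neighbour C4 carries an amino group and the aminomethyl carbon C8. On the right, C8 with its amino group sits on C5, and O6 sits on C4. C4 and C5 stay joined throughout. Two bonds form and two break: C5-C8 forms, C4-O6 forms, C4-C8 breaks and C5-O6 breaks. So this is a swap of a carbon group and an oxygen across two neighbouring carbons, with the same atoms on both sides.

The forecaster pictured a ring of the four atoms C4, C5, C8 and O6 at the transition state. It pictured each migrating group bridging both carbons. The forecaster argued that a double migration of this kind would be costly for a neutral molecule. It reasoned that the ring would force poor orbital overlap. The forecaster thought the amino group on C4 and the methyl groups on C5 would offset that cost only weakly. From that cost the forecaster inferred a figure for the barrier. The forecaster reasoned that the swap was nearly a symmetric exchange, and it expected a central transition state. The forecaster expected C5-C8 to be still long at that point and C5-O6 to be stretched.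

Energies now. Unless something else is named, an energy here is an electronic energy at ωB97M-V/def2-TZVP on geometries from B3LYP-D3(BJ)/def2-SVP in the gas phase, and a barrier is counted from the minimum at the reactant end of the path. The swap itself comes with a -4.6 kcal/mol reaction energy in electronic energy between the minima at the two ends of the path at ωB97M-V/def2-TZVP//B3LYP-D3(BJ)/def2-SVP in the gas phase. The climb to the saddle point comes out as a barrier of 95.0 kcal/mol in electronic energy above the minimum at the reactant end of the path at ωB97M-V/def2-TZVP//B3LYP-D3(BJ)/def2-SVP in the gas phase. The blind forecast of 62.0 kcal/mol for the barrier in electronic energy above the minimum at the reactant end of the path at ωB97M-V/def2-TZVP//B3LYP-D3(BJ)/def2-SVP in the gas phase was 33.0 kcal/mol too low.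

Now the geometry. Start with the oxygen on C5: the reactant has C5-O6 measuring 1.43 Å at the reactant end of the path, and the optimised saddle point has C5-O6 measuring 2.15 Å at the transition state. The forecast of 1.95 Å for C5-O6 was 0.20 Å too short. Then the carbon arriving at C5: the product has C5-C8 measuring 1.56 Å at the product end of the path, and the saddle point has C5-C8 measuring 2.30 Å at the transition state. On this distance, the forecast of 2.15 Å for C5-C8 was 0.15 Å too short, which counts as a hit.

The other pair of bonds shares C4. Here the reactant has C4-C8 measuring 1.55 Å at the reactant end of the path, and the product has C4-O6 measuring 1.43 Å at the product end of the path. At the saddle point the computed structure has C4-C8 measuring 2.32 Å at the transition state and C4-O6 measuring 2.32 Å.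

What moves at the saddle point? The calculation finds a single imaginary frequency of 705i cm-1. C5-C8 makes up 37% of the stretching of the four forming and breaking bonds in the imaginary mode, and C5-O6 makes up 32% of the stretching of the four forming and breaking bonds in the imaginary mode. C4-O6 makes up 16% of the stretching of the four forming and breaking bonds in the imaginary mode, and C4-C8 makes up 16% of the stretching of the four forming and breaking bonds in the imaginary mode.

Lengths are one view of the step; charges and bond orders are another. Charges are IAO charges and bond orders are Wiberg bond orders in the IAO basis, at B3LYP-D3(BJ)/def2-SVP. For the oxygen there is a charge of -0.55 e on O6 at the reactant end of the path and a charge of -0.86 e on O6 at the transition state. For the migrating carbon there is a charge of -0.13 e on C8 at the reactant end of the path and a charge of -0.25 e on C8 at the transition state. The carbon that receives the oxygen has a charge of -0.02 e on C4 at the reactant end of the path and a charge of 0.11 e on C4 at the transition state. The carbon that gives it up has a charge of 0.22 e on C5 at the reactant end of the path and a charge of 0.16 e on C5 at the transition state.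

On to the bond orders. On the forming side, the bond order of C4-O6 at the transition state, 0.13, is smaller than that of C5-C8, 0.29. On the breaking side, the bond order of C4-C8 at the transition state, 0.22, and that of C5-O6, 0.22, are about the same.

Now the distance travelled by each bond. C4-C8 has covered 78% of the way to its product bond order at the transition state, and C5-O6 has covered 79% of the way to its product bond order. C5-C8 has covered 31% of the way to its product bond order, and C4-O6 has covered 11% of the way to its product bond order. Then the sequence: along the path C5-C8 lags behind C4-C8, and along the path C4-O6 lags behind C5-O6. Along the path the bonds change in one stage, with a synchronicity of 0.61 at the transition state. The four forming and breaking bonds have made 50% of their change in bond order on average at the transition state. As for where the saddle point sits on the path, the blind forecast that the transition state would be central holds: this is a central transition state.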